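Start with what sits on the reacting atoms in `N#CC[C:6]#[C:3][CH2:7][S:8][CH:2]=[CH2:5]>>N#CC[C:6]([CH2:5][CH:2]=[S:8])=[C:3]=[CH2:7]`. Sulfur S8 carries the vinyl group C2 and C5 on one side and the methylene C7 on the other. C7 is joined to the alkyne carbon C3, and the other alkyne carbon, C6, carries a methylene with the cyano group on it.

As drawn, from left to right, this step is a propargyl Claisen-type [3,3]-sigmatropic rearrangement to an allene.

What changes? C5-C6 forms and S8-C7 breaks, and the drawing shows more: C2-S8 rises to a double bond, C7-C3 rises to a double bond, C3-C6 drops to a double bond, and C5-C2 drops to a single bond. In the transition state, C5, C2, S8, C7, C3 and C6 make up a ring of six atoms. When you hear how far a bond has come, remember that the bond orders are of Wiberg's kind, in the IAO basis.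

What would you say from the drawing alone? The forecaster reasoned that nothing here pointed to an ionic or radical route. The forecaster argued that the cyano group stood too remote from C6 to stabilize a discrete intermediate. It expected one cyclic transition state, with the whole change in a single stage.

And the height of the barrier? The forecaster reasoned that the long, weak carbon-sulfur bond should be cheap to break. It expected a cost at C6, where a linear alkyne carbon would have to bend toward an allene. It reasoned that the group on C6 should lower the barrier a little. The forecaster concluded on a single figure by weighing these effects.

The forecaster reasoned that the weak, long S8-C7 would change before C5-C6. It pictured C6 still partway bent at the transition state, with the new bond still long. It expected a nearly balanced energy profile, and it concluded that the transition state would be central.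

Now follow the path. The setting, unless another is named: electronic energy, B3LYP-D3(BJ)/def2-SVP, the gas phase, with a barrier measured from the minimum at the reactant end of the path.

Watch the two bonds C5-C6 and S8-C7: 3% into the stretch of the path in which the bonds change, the electronic energy at B3LYP-D3(BJ)/def2-SVP in the gas phase stands at 7.6 kcal/mol above the minimum at the reactant end of the path; C5-C6 is 2.76 Å long (bond order 0.03), S8-C7 is 1.92 Å long (0.88).

Where does the transition state lie? The transition state lies at 45% of the stretch of the path in which the bonds change. On the place of that saddle point, the blind forecast that the transition state would be central holds: early or late is judged here by the bond orders: on average the two forming and breaking bonds have come 44% of their way at the transition state (early under 40%, late over 60%), which makes it central; the place on the way, in per cent of the stretch, is a second measure.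

How high does the climb go? The calculation gives a barrier of 26.6 kcal/mol at ωB97M-V/def2-TZVP//B3LYP-D3(BJ)/def2-SVP in the gas phase, in electronic energy, above the minimum at the reactant end of the path. Right beside it stands a barrier of 20.4 kcal/mol at B3LYP-D3(BJ)/def2-SVP in the gas phase, in electronic energy, above the minimum at the reactant end of the path. The blind forecast of 27.0 kcal/mol for the barrier in electronic energy above the minimum at the reactant end of the path at B3LYP-D3(BJ)/def2-SVP in the gas phase turned out 6.6 kcal/mol too high.

Do C5-C6 and S8-C7 change together or one after the other? C5-C6 is half changed at 50% of the stretch of the path in which the bonds change, and S8-C7 is half changed at 47% of that stretch. The blind forecast that S8-C7 would change before C5-C6 along the path stays open: the calculation does not settle it. For the overall course of the reaction, the forecast that the path would run in one stage holds: the path runs in one stage.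

Look once more at C5-C6 and S8-C7: 98% into the stretch of the path in which the bonds change, the electronic energy at B3LYP-D3(BJ)/def2-SVP in the gas phase stands at 1.5 kcal/mol below the minimum at the reactant end of the path; C5-C6 is 1.56 Å long (bond order 0.92), S8-C7 is 2.88 Å long (0.04).

At 98% of that stretch the path is not yet at its end: the energy there lies 8.1 kcal/mol above the minimum at the product end of the path. Then comes a reaction energy of -9.6 kcal/mol at B3LYP-D3(BJ)/def2-SVP in the gas phase, in electronic energy, between the minima at the two ends of the path. At this level the step runs further downhill than the nearly balanced profile that the forecaster expected.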